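`[N-:2]=[N+:6]=[O:4].C/[CH:7]=[CH:1]\CC#N>>C[C@H:7]1[O:4][N:6]=[N:2][C@H:1]1CC#N`

`[N-:2]=[N+:6]=[O:4].CC(C)/[CH:1]=[CH:7]\C>>CC(C)[C@@H:1]1[N:2]=[N:6][O:4][C@@H:7]1C`

Each of the two reactions drawn here, read from left to right, is a 1,3-dipolar cycloaddition of nitrous oxide to an alkene.

The cyanomethyl member and the isopropyl member differ at one spot: C1 carries a cyanomethyl group in the one and an isopropyl group in the other. The rest of the drawing is shared. One partner is nitrous oxide, a chain of three atoms, N2, N6 and O4, with a formal plus charge on N6 and a formal minus charge on N2. The other partner is an open-chain alkene with its double bond between C7 and C1 and a methyl group on C7. In both members two bonds form: O4-C7 and N2-C1. No bond breaks outright as drawn; C7-C1 drops to a single bond, and O4-N6 drops to a single bond. C1 is one of the two alkene carbons, so the changed group sits directly on an atom that gains a new bond. The products are five-membered rings of C7, O4, N6, N2 and C1, with the methyl group on C7 and the cyanomethyl or isopropyl group on C1.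

All barriers here are electronic energies in the gas phase; gaps of 1.0 kcal/mol or less are left uncalled; no structure is optimised anew for either level: the geometries are those of B3LYP-D3(BJ)/def2-SVP; either member's barrier starts from the separated molecules. At B3LYP/def2-SVP one finds a barrier of 27.9 kcal/mol for the cyanomethyl member and of 29.0 kcal/mol for the isopropyl member, a gap of 1.1 kcal/mol with the cyanomethyl member as the lower. The barriers at B3LYP-D3(BJ)/def2-SVP are 22.3 kcal/mol for the cyanomethyl member and 23.0 kcal/mol for the isopropyl member, a gap of 0.7 kcal/mol: too close to call. The cyanomethyl member's barrier moves by -5.6 kcal/mol from B3LYP/def2-SVP to B3LYP-D3(BJ)/def2-SVP, the isopropyl member's by -6.0 kcal/mol; taken as the isopropyl member's barrier less the cyanomethyl member's, the gap is +1.1 kcal/mol at B3LYP/def2-SVP and +0.7 kcal/mol at B3LYP-D3(BJ)/def2-SVP, a move of 0.4 kcal/mol. Across 214 counted pairs of 201 reactions in this class, barriers move by 5.6 kcal/mol in the median, gaps by 0.4 kcal/mol, each taken without its sign; in eight of ten pairs the gap moves by 0.8 kcal/mol at most; of the 111 pairs whose gap is called at B3LYP/def2-SVP, the order at B3LYP-D3(BJ)/def2-SVP is the same in 100, the reverse in none and too close to call in 11; this pair is among those counted. For a further pair of this class, what the gap is at B3LYP/def2-SVP serves as the estimate at B3LYP-D3(BJ)/def2-SVP, and eight of ten stay within 0.8 kcal/mol of that; a single barrier is another matter: its median move, 5.6 kcal/mol, is at least twice the gap's, 0.4 kcal/mol; these numbers are on the change of level alone, not on how true either level is. With 0.4 kcal/mol, the move of this pair's gap lies within the allowance of 0.8 kcal/mol; the order of the two is called at B3LYP/def2-SVP and too close to call at B3LYP-D3(BJ)/def2-SVP.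

How often such an estimate holds was counted on some computed cases of the class; for further cases it may hold less often.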